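Where between the starting molecules and the products does the saddle point of this step lie? The step as drawn is `O=C[c:1]1nc[cH:6][n:7][n:5]1.CC(C)(C)C[C:9]#[CH:8]>>CC(C)(C)C[c:9]1[c:1](C=O)nc[cH:6][cH:8]1.[N:7]#[N:5]`. The step drawn here, read from left to right, is a Diels-Alder reaction of a triazine or pyridazine with an alkyne in which dinitrogen leaves in the same kinetic step. From the saddle point the path followed at this level leads down to the aromatic ring and dinitrogen and passes the bicyclic adduct's geometry without stopping at a minimum.

To read the structures, note that partner A is `O=C[c:1]1nc[cH:6][n:7][n:5]1`, which bears C1, N5, C6 and N7, and partner B is `[CH:8]#[C:9]CC(C)(C)C`, which bears C8 and C9. Partner A is a six-membered ring with three nitrogen atoms. C1 carries the aldehyde group and C6 a hydrogen, and N5 and N7 are neighbours in the ring. In partner B, C8 carries a hydrogen and C9 a methylene group that ends in a tert-butyl group. Two bonds must form, C1-C9 and C6-C8, and two must break, C1-N5 and N7-C6, and N5 and N7 leave as dinitrogen.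

How long are these four bonds at the saddle point, and how do those lengths stand beside the ends of the path? The optimised structure has C1-C9 at 2.44 Å and C6-C8 at 1.99 Å and C1-N5 at 1.38 Å and N7-C6 at 1.39 Å at the transition state. The two ring bonds begin at a C1-N5 distance of 1.34 Å at the reactant end of the path and an N7-C6 distance of 1.33 Å, and the two new bonds end at a C1-C9 distance of 1.42 Å at the product end of the path and a C6-C8 distance of 1.39 Å.

By bond order is meant the Wiberg bond order in the IAO basis, by charge the IAO charge, at B3LYP-D3(BJ)/def2-SVP. Does C1, the carbon bearing the aldehyde group, bond to C9 at the same pace as the two hydrogen-bearing carbons, C6 and C8, bond to each other? In those terms, C1-C9 stands at 18% of its change in bond order at the transition state, and C6-C8 stands at 31% of its change in bond order. For the ring bonds, C1-N5 stands at 14% of its change in bond order, and N7-C6 stands at 19% of its change in bond order. On average the four forming and breaking bonds stand at 20% of their change in bond order, and the saddle point is early.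

Which bonds change in what sequence along the path? Along the path C6-C8 changes before C1-N5, and along the path C1-N5 lags behind C1-C9. Along the path C1-N5 and N7-C6 change together. The path runs in two stages through a single transition state, with no minimum between them.

Which partner gives up charge on the way to this geometry? Partner B has given up 0.13 e of charge at the transition state, and partner A has taken up 0.13 e of charge at the transition state.

Now the energies. What follows is electronic energy at ωB97M-V/def2-TZVP on geometries from B3LYP-D3(BJ)/def2-SVP in the gas phase, with each barrier counted from the complex of the two partners, wherever nothing else is named. How high is the saddle point? The calculation puts it at a barrier of 28.6 kcal/mol in electronic energy above the complex of the two partners at ωB97M-V/def2-TZVP//B3LYP-D3(BJ)/def2-SVP in the gas phase. And how does the cost of bending divide between the partners? The electronic distortion energy of partner B at B3LYP-D3(BJ)/def2-SVP in the gas phase, 12.9 kcal/mol, is smaller than that of partner A, 22.6 kcal/mol. The same geometry has an electronic interaction energy of -18.1 kcal/mol between the two distorted partners at the transition state at B3LYP-D3(BJ)/def2-SVP in the gas phase. Where does the step end? The path closes with a reaction energy of -94.8 kcal/mol in electronic energy between the minima at the two ends of the path at ωB97M-V/def2-TZVP//B3LYP-D3(BJ)/def2-SVP in the gas phase.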